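`CC(=O)c1ccc([C:2]2([C:3](=[O:7])[N-:8][Cl:6])CCC2)cc1`

Notes to self, starting from the drawing. The substrate has a benzene ring with an acetyl group on one carbon and, para to it, a cyclobutane ring joined through its quaternary carbon. That quaternary carbon is C2, which holds the benzene ring, two methylene carbons of the small ring and the carbonyl carbon C3. C3 carries the carbonyl oxygen O7 and is bonded to N8. N8 bears the formal negative charge and the chlorine Cl6. So the anionic nitrogen stands one bond from C3 and two bonds from C2.

The whole step as drawn: `CC(=O)c1ccc([C:2]2([C:3](=[O:7])[N-:8][Cl:6])CCC2)cc1>>CC(=O)c1ccc([C:2]2([N:8]=[C:3]=[O:7])CCC2)cc1.[Cl-:6]`

As drawn, from left to right, this step is a Hofmann rearrangement of an N-haloamide anion to an isocyanate and a halide ion.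

Reading the two sides against each other: C2-N8 forms, C2-C3 breaks and N8-Cl6 breaks. C3-N8 rises to a double bond, and Cl6 leaves as chloride. So C2 swaps its partner, C3 out and N8 in, and the chain N8, C3, O7 ends up on the small ring through nitrogen. The acetyl group and the benzene ring stay as drawn on both sides. Three bonds, one drawn step. What stays open is how they move relative to each other and what the passage costs.

By bond order is meant the Wiberg bond order in the IAO basis, by charge the IAO charge. The setting, unless another is named: electronic energy, B3LYP-D3(BJ)/ma-def2-SVP (with p functions on hydrogen), a conductor-like polarizable continuum model of water, with a barrier measured from the minimum at the reactant end of the path; the geometries were optimised in that medium too.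

Look at C2-N8, C2-C3 and N8-Cl6 at this point on the path: 24% of the way along the stretch of the path in which the bonds change, the electronic energy at B3LYP-D3(BJ)/ma-def2-SVP (with p functions on hydrogen) in a conductor-like polarizable continuum model of water lies 12.3 kcal/mol above the minimum at the reactant end of the path; C2-N8 measures 2.25 Å (bond order 0.14), C2-C3 measures 1.71 Å (0.65), N8-Cl6 measures 2.28 Å (0.51).

Where does the transition state lie? 31% of the stretch of the path in which the bonds change lies before the transition state. How high does it stand? The calculated climb to it comes to a 13.4 kcal/mol barrier above the minimum at the reactant end of the path, in electronic energy at B3LYP-D3(BJ)/ma-def2-SVP (with p functions on hydrogen) in a conductor-like polarizable continuum model of water. Beside it, the calculation has a 21.7 kcal/mol barrier above the minimum at the reactant end of the path, in electronic energy at ωB97M-V/def2-TZVP//B3LYP-D3(BJ)/ma-def2-SVP (with p functions on hydrogen) in a conductor-like polarizable continuum model of water.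

How does its position grade by the bond orders? Early or late is judged here by the bond orders: on average the three forming and breaking bonds have come 41% of their way at the transition state (early under 40%, late over 60%), which makes it central; the place on the way, in per cent of the stretch, is a second measure. How does N8-Cl6 compare with the other two bonds at the transition state? At the transition state, C2-N8 is less advanced than N8-Cl6, and N8-Cl6 is further along than C2-C3 at the transition state.

Do the bonds change together or one after the other? Along the path N8-Cl6 changes before C2-N8, and along the path C2-C3 changes before C2-N8. At what place in the stretch does each bond reach its midpoint? N8-Cl6 is half changed at 27% of the stretch of the path in which the bonds change, C2-C3 is half changed at 36% of that stretch, and C2-N8 is half changed at 57% of that stretch. Along the path the bonds change in one stage.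

Back to C2-N8, C2-C3 and N8-Cl6: 97% of the way along the stretch of the path in which the bonds change, the electronic energy at B3LYP-D3(BJ)/ma-def2-SVP (with p functions on hydrogen) in a conductor-like polarizable continuum model of water lies 30.3 kcal/mol below the minimum at the reactant end of the path; C2-N8 measures 1.52 Å (bond order 0.85), C2-C3 measures 2.19 Å (0.05), N8-Cl6 measures 3.12 Å (0.01).

The point at 97% of that stretch is not the path's end: its energy stands 15.2 kcal/mol above the minimum at the product end of the path. The calculation gives a reaction energy of -45.5 kcal/mol between the minima at the two ends of the path, in electronic energy at B3LYP-D3(BJ)/ma-def2-SVP (with p functions on hydrogen) in a conductor-like polarizable continuum model of water. On the same geometries the more reliable ωB97M-V/def2-TZVP gives this step a reaction energy of -38.2 kcal/mol.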